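The methyl member: `C[C:8]#[N+:3][O-:5].[CH2:1]=[O:7]>>C[C:8]1=[N:3][O:5][CH2:1][O:7]1`. The hydrogen member: `[CH:8]#[N+:3][O-:5].[CH2:1]=[O:7]>>[CH:8]1=[N:3][O:5][CH2:1][O:7]1`. As drawn, from left to right, either reaction is a 1,3-dipolar cycloaddition of a nitrile oxide to a carbonyl group.

Both reactions share the partner formaldehyde, whose carbonyl carbon C1 is double-bonded to O7. Both also share the nitrile oxide chain of C8, N3 and O5, in which C8 is triple-bonded to N3, N3 carries a positive formal charge and O5 a negative one. The two ends of that chain, C8 and O5, meet the two atoms of the carbonyl group: C8-O7 forms and O5-C1 forms. O7-C1 drops to a single bond, and C8-N3, drawn triple, is drawn double in the products. The one changed group sits on C8, an atom that gains a bond: the methyl member carries a methyl group there, the hydrogen member a hydrogen atom. Each product is a neutral five-membered ring running through C8, N3, O5, C1 and O7, with C8 still bearing its group.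

Each structure is the one optimised in the gas phase, with the solvent model added by a single-point calculation; which barrier is the lower is said only for gaps over 1.0 kcal/mol; either member's barrier starts from the separated molecules; the kind of energy and the level stay the same throughout: electronic energy, at B3LYP-D3(BJ)/def2-SVP. The methyl member comes to a barrier of 7.6 kcal/mol in the gas phase, the hydrogen member to one of 11.7 kcal/mol, a gap of 4.1 kcal/mol with the methyl member as the lower. For the methyl member the barrier in a conductor-like polarizable continuum model of acetonitrile is 10.4 kcal/mol, for the hydrogen member it is 14.1 kcal/mol; between the two lies a gap of 3.7 kcal/mol, the methyl member being the lower. Between the gas phase and the conductor-like model of acetonitrile the two barriers move by +2.8 kcal/mol (the methyl member) and +2.4 kcal/mol (the hydrogen member); the gap, the hydrogen member's barrier less the methyl member's, goes from +4.1 kcal/mol to +3.7 kcal/mol: a move of 0.4 kcal/mol. For the 38 pairs counted in this class, which 39 reactions make up, a single barrier moves by a median of 2.7 kcal/mol, the gap of a pair by a median of 0.3 kcal/mol, signs left aside; eight of ten gaps stay within 0.5 kcal/mol; of the 33 pairs whose gap is called in the gas phase, the order in the conductor-like model of acetonitrile is the same in 32, the reverse in none and too close to call in 1; this pair is among those counted. Should a further pair of this class come up, the gap in the gas phase stands for the gap in the conductor-like model of acetonitrile, give or take 0.5 kcal/mol in eight cases of ten; against a gap's 0.3 kcal/mol, a barrier's own median move is 2.7 kcal/mol: twice as much or more; none of these numbers says how accurate the continuum model is. Worked on this pair: a move of 0.4 kcal/mol, within the allowance of 0.5 kcal/mol; and the order stands: the lower barrier is the methyl member's in the gas phase and in the conductor-like model of acetonitrile.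

How often such an estimate holds was counted on some computed cases of the class; for further cases it may hold less often.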